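`CC(C)(C)[CH2:7][C:2][N:6](C)C`

Study notes, carbene step. C2 holds a dimethylamino group through N6 and is joined to C7; C7 carries a tert-butyl group and two hydrogens, one of them H7. The step as drawn: `CC(C)(C)[CH2:7][C:2][N:6](C)C>>CC(C)(C)/[CH:7]=[CH:2]/[N:6](C)C`. The step drawn here, read from left to right, is a 1,2-shift of hydrogen in a singlet carbene. On the left stands the carbene `C[N:6](C)[C:2][CH2:7]C(C)(C)C`: C2 has two bonds, one to N6 and one to C7. On the right stands the alkene `C[N:6](C)/[CH:2]=[CH:7]/C(C)(C)C`, with the dimethylamino group on C2 and the tert-butyl group on C7, drawn trans across the double bond. The H7-C2 bond is new on the product side, and the H7-C7 bond is gone: H7 passes from C7 to C2. C7-C2 rises to a double bond. C7 ends with one hydrogen. All energies are electronic energies in the gas phase; reaction energies are differences between the reactant and the product, each at its lowest located minimum; the geometries come from B3LYP-D3(BJ)/def2-SVP and stay the same at both levels. At M06-2X/def2-TZVP this step's reaction energy is -31.4 kcal/mol; at ωB97M-V/def2-TZVP it is -29.4 kcal/mol, a shift of +2.0 kcal/mol. In this class, with 117 steps counted, shifts run from +1.8 kcal/mol to +3.1 kcal/mol in eight cases of ten, with a median of +2.5 kcal/mol; among those counted, this step lies inside that span. For a further step of this class, its reaction energy at M06-2X/def2-TZVP plus 2.5 kcal/mol stands for the one at ωB97M-V/def2-TZVP, with a margin of 0.7 kcal/mol (how far the span above reaches from its median); such a margin covers the move from one level to the other and says nothing of the error left at the second. For this step the rule yields -31.4 kcal/mol plus 2.5 kcal/mol, that is -28.9 kcal/mol; the value computed at ωB97M-V/def2-TZVP is -29.4 kcal/mol, 0.5 kcal/mol away, inside the margin.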